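Start with what the drawing itself settles: `C[C:5]1=[C:6](c2cccc([N+](=O)[O-])c2)[CH2:1]O[CH2:7]1>>C[c:5]1[c:6](-c2cccc([N+](=O)[O-])c2)[cH:1]o[cH:7]1.[H][H]`. The five-membered ring holds one oxygen, and the two carbons bonded to that oxygen, C1 and C7, each carry a hydrogen that leaves: H1 on C1, H7 on C7. C1 stands next to C6, which bears the nitrophenyl ring. C7 stands next to C5, which bears the methyl group. As drawn, from left to right, this step is a loss of dihydrogen from a five-membered ring (a 1,4-elimination across the ring). These are the bonds to hydrogen that change: H1-H7 forms, while H1-C1 and C7-H7 break.

What has to be known before anyone quotes a barrier for this step? The level behind it, to begin with. The level is B3LYP-D3(BJ)/def2-SVP in the gas phase and the energies are given in electronic energy, unless something else is named; a barrier is counted from the reactant at its lowest located minimum. The saddle point and the minima on both sides were optimised at that level, and every other level below is a single point on those geometries. Two questions stay open. How far does the barrier differ from level to level on this one set of geometries? And which way does each shift go?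

Begin with the dispersion term, the one term that can be named on its own: at B3LYP-D3(BJ)/def2-SVP, in electronic energy, the D3(BJ) dispersion term lowers the barrier, counted from the reactant at its lowest located minimum, by 1.2 kcal/mol. What of B3LYP/6-31G(d)? Going from B3LYP-D3(BJ)/def2-SVP to B3LYP/6-31G(d)//B3LYP-D3(BJ)/def2-SVP, in electronic energy in the gas phase, raises the barrier, counted from the reactant at its lowest located minimum, by 4.4 kcal/mol. A careful reader then asks about PBE0-D3(BJ)/def2-SVP. Going from B3LYP-D3(BJ)/def2-SVP to PBE0-D3(BJ)/def2-SVP//B3LYP-D3(BJ)/def2-SVP, in electronic energy in the gas phase, moves the barrier, counted from the reactant at its lowest located minimum, by 0.8 kcal/mol, which counts as about the same. And with the other basis set, PBE0-D3(BJ)/def2-TZVP? Going from B3LYP-D3(BJ)/def2-SVP to PBE0-D3(BJ)/def2-TZVP//B3LYP-D3(BJ)/def2-SVP, in electronic energy in the gas phase, moves the barrier, counted from the reactant at its lowest located minimum, by 0.1 kcal/mol, which counts as about the same. One level remains to be tested, M06-2X/6-31G(d). Going from B3LYP-D3(BJ)/def2-SVP to M06-2X/6-31G(d)//B3LYP-D3(BJ)/def2-SVP, in electronic energy in the gas phase, raises the barrier, counted from the reactant at its lowest located minimum, by 5.2 kcal/mol.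

A shift is a difference between two values. What are the values themselves, taken in the same order of levels? The starting point for this saddle point is a barrier of 51.1 kcal/mol in electronic energy above the reactant at its lowest located minimum at B3LYP-D3(BJ)/def2-SVP in the gas phase. Beside it stands a barrier of 52.4 kcal/mol in electronic energy above the reactant at its lowest located minimum at B3LYP/def2-SVP//B3LYP-D3(BJ)/def2-SVP in the gas phase. The next single point yields a barrier of 55.6 kcal/mol in electronic energy above the reactant at its lowest located minimum at B3LYP/6-31G(d)//B3LYP-D3(BJ)/def2-SVP in the gas phase. The step then shows a barrier of 50.3 kcal/mol in electronic energy above the reactant at its lowest located minimum at PBE0-D3(BJ)/def2-SVP//B3LYP-D3(BJ)/def2-SVP in the gas phase. After that comes a barrier of 51.2 kcal/mol in electronic energy above the reactant at its lowest located minimum at PBE0-D3(BJ)/def2-TZVP//B3LYP-D3(BJ)/def2-SVP in the gas phase. The series closes with a barrier of 56.3 kcal/mol in electronic energy above the reactant at its lowest located minimum at M06-2X/6-31G(d)//B3LYP-D3(BJ)/def2-SVP in the gas phase.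

One question is left: how do the two ends of the step stand to each other at these same levels? For the ring and its two products, the calculation has a reaction energy in electronic energy between the separate, relaxed molecules of the two sides at B3LYP-D3(BJ)/def2-SVP in the gas phase that comes to 14.2 kcal/mol. Beside it stands a reaction energy in electronic energy between the separate, relaxed molecules of the two sides at B3LYP/def2-SVP//B3LYP-D3(BJ)/def2-SVP in the gas phase that comes to 12.5 kcal/mol. The next single point yields a reaction energy in electronic energy between the separate, relaxed molecules of the two sides at B3LYP/6-31G(d)//B3LYP-D3(BJ)/def2-SVP in the gas phase that comes to 13.9 kcal/mol. The step then shows a reaction energy in electronic energy between the separate, relaxed molecules of the two sides at PBE0-D3(BJ)/def2-SVP//B3LYP-D3(BJ)/def2-SVP in the gas phase that comes to 17.6 kcal/mol. After that comes a reaction energy in electronic energy between the separate, relaxed molecules of the two sides at PBE0-D3(BJ)/def2-TZVP//B3LYP-D3(BJ)/def2-SVP in the gas phase that comes to 17.4 kcal/mol. The series closes with a reaction energy in electronic energy between the separate, relaxed molecules of the two sides at M06-2X/6-31G(d)//B3LYP-D3(BJ)/def2-SVP in the gas phase that comes to 16.6 kcal/mol.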